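Notes to self on this step, as drawn: `C[Se:6]C.Clc1ccc([C:4](=[O:7])[O:8][OH:2])cc1>>C[Se:6](C)=[O:2].Clc1ccc([C:4]([OH:7])=[O:8])cc1`.

The forecaster pictured the selenium lone pair attacking the outer peroxide oxygen O2 along the axis of the weak oxygen-oxygen bond. It expected H2 to be relayed from O2 to the carbonyl oxygen O7 of the same acid. The forecaster reasoned that selenium should be a very good nucleophile because the two methyl groups would push electron density onto it. It thought the para-chlorophenyl ring would make the departing carboxylate a better leaving group. It also expected the shift of H2 to stabilize the negative charge building on the acid fragment. All of these should lead to a low barrier and an early transition state. The forecaster argued that sulfides should already react easily with peracids. It expected selenides to react faster still and guessed a barrier on that footing. The forecaster reasoned that the proton transfer should lag behind the heavy-atom motion. It expected O2-H2 to stay close to its normal length and H2-O7 to remain a long contact.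

Now back to the drawing and then on to the calculation.

As drawn, from left to right, this step is an oxidation of a selenide to the selenoxide by a peracid.

Partner A is `C[Se:6]C`, which bears Se6, and partner B is `[O:7]=[C:4]([O:8][OH:2])c1ccc(Cl)cc1`, which bears O2, C4, O7, O8 and H2. Reading the two sides, Se6-O2 and H2-O7 form, and O2-H2 and O2-O8 break. On the acid side, O8-C4 rises to a double bond and C4-O7 drops to a single bond.

What shape does the path take? The path runs in one stage, and the saddle point carries a single imaginary frequency of 265i cm-1.

Energies next. For these, the level is ωB97M-V/def2-TZVP//B3LYP-D3(BJ)/def2-SVP in the gas phase and the energies are given in electronic energy, unless something else is named; a barrier is counted from the separated molecules. Across the whole step the calculation gives a -30.9 kcal/mol reaction energy in electronic energy between the separate, relaxed molecules of the two sides at ωB97M-V/def2-TZVP//B3LYP-D3(BJ)/def2-SVP in the gas phase. The climb itself comes out as an 11.2 kcal/mol barrier in electronic energy above the separated molecules at ωB97M-V/def2-TZVP//B3LYP-D3(BJ)/def2-SVP in the gas phase. The blind forecast of 9.0 kcal/mol for the barrier in electronic energy above the separated molecules at ωB97M-V/def2-TZVP//B3LYP-D3(BJ)/def2-SVP in the gas phase lies 2.2 kcal/mol under the calculated value.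

What does the climb pay for? The electronic distortion energy of partner A at B3LYP-D3(BJ)/def2-SVP in the gas phase, 0.5 kcal/mol, is smaller than that of partner B, 19.3 kcal/mol. Against that stands an electronic interaction energy of -18.6 kcal/mol between the two distorted partners at the transition state at B3LYP-D3(BJ)/def2-SVP in the gas phase.

Where is the hydrogen at the saddle point? The optimised structure has H2-O7 at 1.74 Å at the transition state. The forecast of 1.65 Å for H2-O7 is 0.09 Å shorter than the calculated value and counts as a hit. Its bond to O2 starts from O2-H2 at 1.00 Å at the reactant end of the path. Next comes O2-H2 at 1.00 Å at the transition state. The forecast of 1.01 Å for O2-H2 is 0.01 Å longer than the calculated value and counts as a hit.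

And the heavy atoms? The oxygen-oxygen bond begins with O2-O8 at 1.43 Å at the reactant end of the path, and the saddle point has O2-O8 at 1.75 Å at the transition state. The new bond to selenium appears with Se6-O2 at 2.33 Å, and the path ends on Se6-O2 at 1.68 Å at the product end of the path.

In the imaginary mode, Se6-O2 makes up 50% of the stretching of the four forming and breaking bonds in the imaginary mode, and O2-O8 makes up 49% of the stretching of the four forming and breaking bonds in the imaginary mode.

How far has each bond come? The charges are IAO charges and the bond orders are of Wiberg's kind, in the IAO basis, at B3LYP-D3(BJ)/def2-SVP. Se6-O2 has covered 32% of the way to its product bond order at the transition state, and O2-O8 has covered 40% of the way to its product bond order. For the hydrogen, H2-O7 has covered 11% of the way to its product bond order, and O2-H2 has covered 1% of the way to its product bond order. Along the path Se6-O2 changes before H2-O7, and along the path O2-H2 lags behind O2-O8. The four forming and breaking bonds have made 21% of their change in bond order on average at the transition state. The blind forecast that the transition state would be early holds: the transition state is early.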